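`O=C[C:5]1=[C:9](C(F)(F)F)[C@@H:1]2CC[C@H:8]1[C:2]2=[O:3]`

Bonds to break: C1-C2 and C8-C2, and no two atoms that start apart end up joined; the step as drawn is `O=C[C:5]1=[C:9](C(F)(F)F)[C@@H:1]2CC[C@H:8]1[C:2]2=[O:3]>>O=C[C:5]1=[CH:8]CC[CH:1]=[C:9]1C(F)(F)F.[C-:2]#[O+:3]`.

The step drawn here, read from left to right, is a cheletropic loss of carbon monoxide from a cyclic ketone to a diene.

Left side first: a bridged bicyclic ketone. Its bridgeheads are C1 and C8, each carrying one hydrogen, and three bridges run between them: the carbonyl carbon C2 with its oxygen O3, the alkene pair C9 and C5, and two methylene carbons. C9 bears a trifluoromethyl group and C5 bears a formyl group. Right side: two molecules. One is a six-membered carbocycle made of C1, C9, C5, C8 and the two methylene carbons, a conjugated diene with the trifluoromethyl and formyl groups on neighbouring ring carbons. The other is carbon monoxide, just C2 and O3, drawn with a formal minus charge on C2 and a formal plus charge on O3. C1-C9 and C5-C8 each rise to a double bond. C9-C5 drops to a single bond. C2-O3 rises to a triple bond.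

Both levels are run on one set of geometries, from B3LYP-D3(BJ)/def2-SVP; reaction energies are differences between the separate, relaxed molecules of the two sides; the energies are electronic, in the gas phase. For this step the calculation gives a reaction energy of 10.2 kcal/mol at B3LYP-D3(BJ)/def2-SVP and of 6.2 kcal/mol at ωB97M-V/def2-TZVP, a shift of -4.0 kcal/mol. For this class (454 counted steps), shifts run from -6.5 kcal/mol to -3.4 kcal/mol in eight cases of ten, with a median of -4.6 kcal/mol; this step is among those counted and lies inside that span. For a further step of this class, the class's rule gives that step's reaction energy at ωB97M-V/def2-TZVP as the one at B3LYP-D3(BJ)/def2-SVP less 4.6 kcal/mol; 1.9 kcal/mol is the margin, that span's farthest reach from its median; it is the shift's spread that the margin measures: how near either level comes to the true value is another matter. Applied to this step, the rule turns 10.2 kcal/mol into 5.6 kcal/mol (less 4.6 kcal/mol); at ωB97M-V/def2-TZVP the calculation gives 6.2 kcal/mol; the difference, 0.6 kcal/mol, is inside the margin.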